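`C[C:6]1=[C:7](c2cccc(C(F)(F)F)c2)[O:4][C:8](=[O:5])[C:3]1=[O:1]`

A: C8 carries the carbonyl oxygen O5 and sits in a five-membered ring between the ring oxygen O4 and C3, which carries the carbonyl oxygen O1. C6, next to C3, bears a methyl group, and C7, next to O4, bears an aryl ring with a trifluoromethyl group.

B: Show me the step as drawn.

A: It is `C[C:6]1=[C:7](c2cccc(C(F)(F)F)c2)[O:4][C:8](=[O:5])[C:3]1=[O:1]>>C[C:6]([C:7](c1cccc(C(F)(F)F)c1)=[O:4])=[C:3]=[O:1].[C-:8]#[O+:5]`. As drawn, from left to right, this step is a loss of carbon monoxide from a furan-2,3-dione to an alpha-oxoketene.

B: Which bonds have to go?

A: O4-C8 and C8-C3 both break, so C8 leaves with O5. C3-C6 rises to a double bond, O4-C7 rises to a double bond, C8-O5 rises to a triple bond, and C6-C7 drops to a single bond.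

B: What would one expect from the structures alone, before any energy?

A: The forecaster reasoned that C8-C3 would be the weak link because it joins two carbonyl carbons. It thought O4-C8 would have double-bond character from the oxygen lone pair. So C8-C3 should stretch well ahead of O4-C8 along the path. The forecaster concluded that the path would run in two stages, with O4-C8 giving way in a second phase. The forecaster judged that the transition state would be central, since one bond would be largely broken and the other would not. The forecaster reasoned that the barrier would come from breaking a carbon-carbon bond with little help from the leaving fragment.

B: Then follow the path. Which bonds do we watch?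

A: Unless something else is named, an energy here is an electronic energy at B3LYP-D3(BJ)/def2-SVP in the gas phase, and a barrier is counted from the minimum at the reactant end of the path. The bond orders are of Wiberg's kind, in the IAO basis. Looking at O4-C8 and C8-C3, at 25% of the stretch of the path in which the bonds change the electronic energy at B3LYP-D3(BJ)/def2-SVP in the gas phase is 26.5 kcal/mol above the minimum at the reactant end of the path, with O4-C8 at 1.82 Å (bond order 0.51), C8-C3 at 1.78 Å (0.69).

B: Do those two bonds change together or one after the other?

A: The blind forecast that C8-C3 would change before O4-C8 along the path does not hold: along the path O4-C8 changes before C8-C3. In numbers, O4-C8 reaches half of its change at 26% of the stretch of the path in which the bonds change, and C8-C3 reaches half of its change at 43% of that stretch.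

B: One stage or two?

A: The blind forecast that the path would run in two stages does not hold: along the path the bonds change in one stage.

B: Where does the transition state lie?

A: The transition state comes at 53% of the stretch of the path in which the bonds change, and O4-C8 is further along than C8-C3 at the transition state. The blind forecast that the transition state would be central does not hold: judged by how far the bond changes have come at the transition state, 72% on average (under 40% early, over 60% late), the transition state is late; the per cent of the stretch says where it lies on the way, which is another measure.

B: How high is the barrier?

A: The calculation gives a 32.7 kcal/mol barrier in electronic energy above the minimum at the reactant end of the path at ωB97M-V/def2-TZVP//B3LYP-D3(BJ)/def2-SVP in the gas phase; alongside it stands a 35.2 kcal/mol barrier in electronic energy above the minimum at the reactant end of the path at B3LYP-D3(BJ)/def2-SVP in the gas phase. The blind forecast of 31.0 kcal/mol for the barrier in electronic energy above the minimum at the reactant end of the path at B3LYP-D3(BJ)/def2-SVP in the gas phase came out 4.2 kcal/mol too low.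

B: And what do O4-C8 and C8-C3 look like on the far side of the saddle point?

A: At 98% of the stretch of the path in which the bonds change the electronic energy at B3LYP-D3(BJ)/def2-SVP in the gas phase is 30.8 kcal/mol above the minimum at the reactant end of the path, with O4-C8 at 2.48 Å (bond order 0.07), C8-C3 at 2.70 Å (0.05). At 98% of that stretch the path is not yet at its end: the energy there lies 5.8 kcal/mol above the minimum at the product end of the path. Overall the step carries a reaction energy in electronic energy between the minima at the two ends of the path at B3LYP-D3(BJ)/def2-SVP in the gas phase that comes to 25.0 kcal/mol. With the geometries unchanged, a better level, ωB97M-V/def2-TZVP, gives this step a reaction energy of +17.0 kcal/mol.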